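What the forecaster could see was the pair of drawn reactants, the pair of drawn products and the list of bonds that change; what it could not see was any length, bond order, charge or energy of the calculation. The reaction is `C[C:9](=O)[OH:5].NCC(O)(O)[CH3:7]>>C[C:9](=O)[CH2:7]C(O)(O)CN.[OH2:5]`. The acid `C[C:9](=O)[OH:5]` carries the hydroxyl oxygen O5 on its carbonyl carbon C9. The other reactant, `[CH3:7]C(O)(O)CN`, has a methyl carbon C7 that bears H7 and is bonded to a carbon with two hydroxyl groups. In the products `C[C:9](=O)[CH2:7]C(O)(O)CN` and `[OH2:5]`, C7 is bonded to C9, and the former H7 sits on O5 as part of water. Two bonds form, C7-C9 and H7-O5, and two break, C7-H7 and C9-O5. The four reacting atoms make up a ring of four atoms at the transition state.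

From these structures the forecaster reasoned toward a barrier. It reasoned that C7 is a plain methyl carbon whose saturated neighbour would offer nothing to take up negative charge when H7 is removed. The forecaster judged O5 to be a poor acceptor for a proton while bound to C9, and it judged C9 to be a weak electrophile in a carboxylic acid. With no acid or base to assist and with all four changes confined to one small ring, the barrier was expected to be very large for a reaction between two closed-shell molecules.

On the look of the transition state, the forecaster argued that the bonds gained and the bonds given up should roughly offset one another. It therefore expected a saddle point that leans toward neither side. The hydrogen was pictured between its two partners, and the forming H7-O5 contact was expected to be stretched beyond an ordinary oxygen-hydrogen bond. The forecaster thought that C9-O5 would be elongated beyond a normal single bond without being wholly cleaved.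

The energies are electronic energies at B3LYP-D3/TZVP in the gas phase, each side as the set optimised it, each molecule on its own: the energies and the saddle point come from the RGD1 data set, which assigned the saddle point to this reaction with a trained classifier and reports no path followed from it at a DFT level. Ours are the bond orders (Wiberg, IAO basis) and the IAO charges, at B3LYP-D3(BJ)/def2-SVP on the set's geometries.

The geometry of the ring comes first. For the hydrogen in the ring, the optimised saddle point has H7-O5 at 1.31 Å at the transition state. The forecast of 1.30 Å for H7-O5 was 0.01 Å too short, which counts as a hit. The bond that H7 gives up appears there as C7-H7 at 1.33 Å. The heavy-atom side of the ring shows C7-C9 at 2.08 Å, and beside it stands the leaving hydroxyl, with C9-O5 at 2.03 Å. As for this carbon-oxygen distance: the forecast of 1.95 Å for C9-O5 was 0.08 Å too short, which counts as a hit.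

Bond orders describe the same picture in another currency. Of the two forming bonds, the bond order of C7-C9 at the transition state, 0.35, and that of H7-O5, 0.33, are about the same. Of the two breaking bonds, the bond order of C9-O5 at the transition state, 0.30, is smaller than that of C7-H7, 0.41. Expressed as shares of the change between reactant and product, C7-C9 has made 36% of its change in bond order at the transition state, and H7-O5 has made 38% of its change in bond order. On the breaking side, C7-H7 has made 57% of its change in bond order, and C9-O5 has made 72% of its change in bond order. Within the pair of bonds at C9, at the transition state, C7-C9 is less advanced than C9-O5. Over the whole ring, the four forming and breaking bonds have made 50% of their change in bond order on average at the transition state. Regarding the position of the saddle point between the two sides: the blind forecast that the transition state would be central holds: the transition state is central.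

The energies remain. The computed balance of the two sides is a reaction energy of 4.6 kcal/mol. For the back reaction, in which water and the ketone return to the acid and the methyl compound, the data set has a 69.3 kcal/mol reverse barrier above the separate products. In the forward direction the saddle point stands at a barrier of 73.9 kcal/mol above the separate reactants. The blind forecast of 70.0 kcal/mol for the barrier was 3.9 kcal/mol too low. A second calculation, at the more reliable ωB97M-V/def2-TZVP//B3LYP-D3(BJ)/def2-SVP and with each molecule at its lowest located minimum, gives this step a forward barrier of 87.3 kcal/mol.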